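`C[CH2:7][OH:3].COC(=O)OC[C:1](C)=[O:6]>>C[CH:7]=[O:3].COC(=O)OC[C@H:1](C)[OH:6]`

`C[CH2:7][OH:3].COCC[C:1](C)=[O:6]>>C[CH:7]=[O:3].COCC[C@H:1](C)[OH:6]`

The two reactions drawn here belong to one class: read from left to right, each is an uncatalysed transfer of two hydrogens from an alcohol to a carbonyl group.

The single change between the two structures lies in the group on the methylene carbon bonded to C1: the methoxycarbonyloxy member carries a methoxycarbonyloxy group there, the methoxymethyl member a methoxymethyl group. The group is attached through an oxygen in the methoxycarbonyloxy member and through a carbon in the methoxymethyl member. In both members one reactant is ethanol, whose C7 bears the hydroxyl oxygen O3, with its hydrogen H3, and the hydrogen H7. The other reactant is a methyl ketone, with C1 as the carbonyl carbon and O6 as the carbonyl oxygen. The methylene carbon stands between the changed group and C1, so the group sits further off, on no atom that gains or loses a bond. Two bonds form, H7-C1 and H3-O6, and two break, H7-C7 and O3-H3. C7-O3 rises to a double bond and C1-O6 drops to a single bond. The products are acetaldehyde, common to both members, and a secondary alcohol in which C1 bears the former H7, the hydroxyl group of O6 and the former H3, the methyl group and the methylene carbon with its changed group.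

The two barriers have the same kind of zero: the separated molecules; all barriers here are electronic energies in the gas phase; each structure is the one optimised at B3LYP-D3(BJ)/def2-SVP, whatever the level of its energy; at 1.0 kcal/mol or less a gap counts as too close to call.

The methoxycarbonyloxy member comes to a barrier of 25.3 kcal/mol at B3LYP/def2-SVP, the methoxymethyl member to one of 25.4 kcal/mol: 0.1 kcal/mol apart, and so too close to call.

At B3LYP-D3(BJ)/def2-SVP the calculation gives 20.1 kcal/mol for the methoxycarbonyloxy member and 18.8 kcal/mol for the methoxymethyl member: the two lie 1.3 kcal/mol apart, and the methoxymethyl member has the lower barrier.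

From B3LYP/def2-SVP to B3LYP-D3(BJ)/def2-SVP the methoxycarbonyloxy member's barrier moves by -5.2 kcal/mol and the methoxymethyl member's by -6.6 kcal/mol; with its sign, as the methoxymethyl member's barrier less the methoxycarbonyloxy member's, the gap reads +0.1 kcal/mol and then -1.3 kcal/mol: a move of 1.4 kcal/mol.

Among 250 counted pairs that 226 reactions of the class form, a single barrier moves by a median of 5.2 kcal/mol, the gap of a pair by a median of 0.6 kcal/mol, signs left aside; eight of ten gaps stay within 1.2 kcal/mol; 144 of the pairs have a gap that is called at B3LYP/def2-SVP: at B3LYP-D3(BJ)/def2-SVP the order is kept in 111 of these, turned round in none and too close to call in 33; the count takes in this pair too.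

When a further pair of the class is taken up, the gap at B3LYP/def2-SVP stands for the gap at B3LYP-D3(BJ)/def2-SVP, give or take 1.2 kcal/mol in eight cases of ten; a single barrier is another matter: its median move, 5.2 kcal/mol, is at least twice the gap's, 0.6 kcal/mol; how true either level is lies outside these numbers.

With 1.4 kcal/mol, the move of this pair's gap lies beyond the allowance of 1.2 kcal/mol; too close to call at B3LYP/def2-SVP, the pair's order is called at B3LYP-D3(BJ)/def2-SVP: the methoxymethyl member has the lower barrier.

How often such an estimate holds was counted on some computed cases of the class; for further cases it may hold less often.

The barriers are better taken from ωB97M-V/def2-TZVP, which on the same geometries gives 28.9 kcal/mol for the methoxycarbonyloxy member and 28.7 kcal/mol for the methoxymethyl member. By those values the two barriers are too close to rank.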